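The forecaster reasoned from the outset that a single molecule would have to manage the whole change alone. The drawing in question is `N#Cc1cccc([C:6](=[O:7])[CH2:3][SiH3:5])c1>>N#Cc1cccc([C:6]([O:7][SiH3:5])=[CH2:3])c1`. As drawn, from left to right, this step is a 1,3-shift of a silyl group from carbon to oxygen. On the left, C3 carries the silyl group and is bonded to the carbonyl carbon C6, and the aryl ring bears a cyano group meta to that carbonyl. On the right, silicon is bonded to O7, and C3 is a methylene end double-bonded to C6. As drawn, Si5-O7 forms and Si5-C3 breaks, while C3-C6 rises to a double bond and C6-O7 drops to a single bond.

The forecaster pictured a four-membered cyclic transition state with silicon bridging C3 and O7. Silicon would be roughly pentacoordinate in that structure. The forecaster judged that silicon would tolerate such bridging well. It reasoned that the oxygen lone pair should be a good nucleophile toward silicon. The forecaster expected the small ring and the partial loss of the silicon-carbon bond to push the other way. The forecaster thought the cyano group would make O7 a slightly poorer donor to silicon and push the barrier up a little. Through a meta position that effect should be small. The forecaster inferred a barrier height from this balance of help and cost. The forecaster assumed a concerted and roughly synchronous shift. Such a shift should place the transition state near the middle of the path. The silicon-carbon bond should be clearly stretched beyond its normal length there. The silicon-oxygen bond should remain longer than a formed bond and should lie within bonding distance.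

Now to the computed path. The path runs in one stage. Silicon begins on carbon, with an Si5-C3 distance of 1.91 Å at the reactant end of the path. The optimised structure then has an Si5-C3 distance of 2.25 Å at the transition state. The forecast of 2.25 Å for Si5-C3 proved exactly right, which counts as a hit. Toward oxygen the calculation has an Si5-O7 distance of 1.93 Å. The forecast of 2.00 Å for Si5-O7 proved 0.07 Å too long, which counts as a hit. The path ends with an Si5-O7 distance of 1.69 Å at the product end of the path.

Distances are one description of the saddle point, and electron counts are another. The charges are IAO charges and the bond orders are of Wiberg's kind, in the IAO basis, at B3LYP-D3(BJ)/def2-SVP. For the two changing bonds at silicon the calculation has a bond order of 0.44 for Si5-O7 at the transition state and a bond order of 0.42 for Si5-C3. Along the chain from C3 through C6 to O7 there stand a bond order of 1.35 for C3-C6 and a bond order of 1.35 for C6-O7. The charges can be read atom by atom, each pair taken from the two points of the path that the calculation compares. At silicon the calculation pairs Si5 with a charge of 0.64 e at the reactant end of the path with Si5 with a charge of 0.76 e at the transition state. At oxygen it pairs O7 with a charge of -0.40 e at the reactant end of the path with O7 with a charge of -0.50 e at the transition state. At carbon it pairs C3 with a charge of -0.57 e at the reactant end of the path with C3 with a charge of -0.52 e at the transition state.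

How far has the structure travelled at the saddle point? Measured between the two ends of the path, Si5-O7 has made 56% of its change in bond order, and Si5-C3 has made 54% of its change in bond order. On average the two forming and breaking bonds stand at 55% of their change in bond order. The blind forecast that the transition state would be central holds: the transition state is central.

What remains is the energy of the shift. Unless something else is named, barriers are counted from the reactant at its lowest located minimum and given in electronic energy, in the gas phase, at ωB97M-V/def2-TZVP//B3LYP-D3(BJ)/def2-SVP. The step comes with a -7.2 kcal/mol reaction energy at ωB97M-V/def2-TZVP//B3LYP-D3(BJ)/def2-SVP in the gas phase, in electronic energy, between the reactant and the product, each at its lowest located minimum. For the climb to the saddle point, the calculation gives a barrier of 27.6 kcal/mol at ωB97M-V/def2-TZVP//B3LYP-D3(BJ)/def2-SVP in the gas phase, in electronic energy, above the reactant at its lowest located minimum. The blind forecast of 32.0 kcal/mol for the barrier in electronic energy above the reactant at its lowest located minimum at ωB97M-V/def2-TZVP//B3LYP-D3(BJ)/def2-SVP in the gas phase proved 4.4 kcal/mol too high.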